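`C[C:4](=O)[O:9]/[CH:2]=[CH:5]\[CH:6]=[N:8]\c1cc(F)cc(F)c1>>C[C:4](=O)[N:8](c1cc(F)cc(F)c1)/[CH:6]=[CH:5]\[CH:2]=[O:9]`

`C[C:4](=O)[O:9]/[CH:2]=[CH:5]\[CH:6]=[N:8]\Cc1ccccc1>>C[C:4](=O)[N:8](Cc1ccccc1)/[CH:6]=[CH:5]\[CH:2]=[O:9]`

As drawn, from left to right, either reaction is a 1,5-shift of an acyl group from oxygen to nitrogen.

Both reactions share one skeleton and one set of bond changes. Each reactant is an enol acetate joined to an imine: the acetyl carbon C4 is bonded to O9, O9 to C2, C2 is double-bonded to C5, C5 is bonded to C6, and C6 is double-bonded to N8. In both, the new bond N8-C4 forms and O9-C4 breaks, and the acetyl group ends on the nitrogen. Along the chain from O9 to N8 the drawn double bonds change places: C6-C5 rises to a double bond, C2-O9 rises to a double bond, N8-C6 drops to a single bond, and C5-C2 drops to a single bond. The one group that differs is the substituent on N8, an atom that gains a bond in the reaction. In the 3,5-difluorophenyl member N8 carries a phenyl ring directly, with a fluorine atom on each of the two ring positions meta to the carbon bonded to N8. In the benzyl member N8 carries a methylene carbon, and this carbon bears an unsubstituted phenyl ring. The group stands outside the chain and takes part in no drawn bond change. Each product is an amide and an aldehyde in one molecule: N8 bears the acetyl group, the varied substituent and C6, C6 is double-bonded to C5, C5 is bonded to C2, and C2 with O9 forms the aldehyde group.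

The barriers are told in electronic energy, in the gas phase; both members' barriers are counted from the reactant at its lowest located minimum; both levels are asked on one set of geometries, optimised at B3LYP-D3(BJ)/def2-SVP; two barriers that lie 1.0 kcal/mol or less apart count as too close to call.

At B3LYP-D3(BJ)/def2-SVP, the 3,5-difluorophenyl member has a barrier of 13.7 kcal/mol and the benzyl member one of 11.0 kcal/mol; the benzyl member's is the lower by 2.7 kcal/mol.

At ωB97M-V/def2-TZVP one finds a barrier of 16.7 kcal/mol for the 3,5-difluorophenyl member and of 14.1 kcal/mol for the benzyl member: the two lie 2.6 kcal/mol apart, and the benzyl member has the lower barrier.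

From B3LYP-D3(BJ)/def2-SVP to ωB97M-V/def2-TZVP the 3,5-difluorophenyl member's barrier moves by +3.0 kcal/mol and the benzyl member's by +3.1 kcal/mol; with its sign, as the benzyl member's barrier less the 3,5-difluorophenyl member's, the gap reads -2.7 kcal/mol and then -2.6 kcal/mol: a move of 0.1 kcal/mol.

Across 171 counted pairs of 150 reactions in this class, a barrier's move has a median size of 2.8 kcal/mol, a gap's move one of 0.5 kcal/mol, and eight of ten gaps move by no more than 1.2 kcal/mol; 104 of the pairs have a gap that is called at B3LYP-D3(BJ)/def2-SVP: at ωB97M-V/def2-TZVP the order is kept in 94 of these, turned round in none and too close to call in 10; the count holds this pair too.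

As for a further pair of this class, the estimate of the gap at ωB97M-V/def2-TZVP is the gap at B3LYP-D3(BJ)/def2-SVP, to within 1.2 kcal/mol in eight cases of ten; a single barrier is another matter: its median move, 2.8 kcal/mol, is at least twice the gap's, 0.5 kcal/mol; the 1.2 kcal/mol comes from the spread of the gaps' moves and holds nothing of the error of either level.

Worked on this pair: a move of 0.1 kcal/mol, within the 1.2 kcal/mol that eight of ten keep; and the order stands: the lower barrier is the benzyl member's at B3LYP-D3(BJ)/def2-SVP and at ωB97M-V/def2-TZVP.

How often such an estimate holds was counted on some computed cases of the class; for further cases it may hold less often.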